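What could the forecaster see? It had the structures of the reactants and the product, the bonds that change, the level and the medium, and it saw no number from the calculation. This is what lay before it: `c1ccccc1C(=O)NCC(=O)O[CH:3][c:2]1ccc(F)cc1.[CH:9](=[CH2:8])C#N>>C(#N)[CH:9][CH2:8][C@H:3]([c:2]1ccc(cc1)F)OC(=O)CNC(=O)c1ccccc1`. The change drawn is an attack of a carbon radical on an alkene that bears an acceptor group. In the substrate, C3 carries the ester oxygen and is joined through C2 to the fluorinated ring. Across the step, C3-C8 forms and C8-C9 becomes a single bond. What has to be known here? Two things: the height of the barrier and the length of C3-C8 in the transition state.

The forecaster reasoned that the ring and the ester oxygen would stabilise the radical at C3. It reasoned that C3 would have to give up part of that stabilisation as it pyramidalised, so a noticeable barrier should remain. The forecaster expected polarity to help. The cyano group should make C8 electrophilic, and some charge transfer should lower the barrier. The forecaster judged that tightening the contacts between the partners into a bonded transition state should still cost free energy. The forecaster expected a somewhat later transition state than for reactive alkyl radicals, because the radical was stabilised and the reaction should be only moderately exothermic. That transition state should still be early in absolute terms. The forecaster guessed one value for the barrier and one for C3-C8.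

Any energy needs its terms: energies are gas-phase free energy (1 atm, 298 K, Grimme's treatment of low modes), measured from the complex of both partners. Behind both geometries and energies stands OrbMol v2, which is a neural network potential.

How large is the barrier, then? The calculation arrives at a 10.1 kcal/mol barrier. The blind guess of 11.5 kcal/mol for the barrier lay 1.4 kcal/mol too high. The barrier starts from one arrangement and conformer of the partners, and a lower one is not ruled out.

And what of the step as a whole? It comes with a reaction energy that comes to -13.0 kcal/mol between the minima at either end.

Which lengths describe the alkene bond? The optimised structures have a C8-C9 length of 1.33 Å at the path's start, C8-C9 at 1.37 Å in the transition structure and C8-C9 at 1.49 Å at the product end of the path. What of the link between C3 and the ring? Here the computed geometries give a C3-C2 length of 1.41 Å at the reactant end, C3-C2 at 1.44 Å in the transition state and C3-C2 at 1.51 Å at the path's product end.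

The new bond is the one that the second question asked about. The product has C3-C8 of length 1.54 Å at the product end, and the saddle point has a C3-C8 length of 2.19 Å at the saddle point. The guess of 2.27 Å for C3-C8 was 0.08 Å too long. The potential stands in for ωB97M-V in def2-TZVPD.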